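The problem as it is set: for the step `C[N:6]=[C:2]=N.C[CH:3]=O>>[H]/N=[C:2](/[NH:6]C)[C:3](C)=O`, how high is the barrier, and what is the reaction energy? The convention comes next. What follows is electronic energy at B3LYP-D3/TZVP in the gas phase wherever nothing else is named, with each barrier counted from the separate reactants, each as the data set optimised it on its own. Bond orders and charges are ours, at B3LYP-D3(BJ)/def2-SVP on the geometries of the RGD1 data set; the energies are that set's own, at B3LYP-D3/TZVP; the set assigned the saddle point to this reaction with a trained classifier, and it reports no path followed from it at a DFT level.

I begin with the drawings. One reactant is `C[N:6]=[C:2]=N`, a cumulene in which the middle carbon C2 carries two double bonds to nitrogen. N6 is the nitrogen with the methyl group. The other reactant is `C[CH:3]=O`, whose carbonyl carbon C3 bears H3. The product is one molecule, `[H]/N=[C:2](/[NH:6]C)[C:3](C)=O`. I compare the two sides. C2-C3 forms. N6-H3 forms. C3-H3 breaks. N6-C2 drops to a single bond. The aldehyde's carbon-hydrogen bond has therefore been added to one carbon-nitrogen double bond. I commit to that.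

What kind of transition state? The reacting atoms are C2, C3, H3 and N6. They close a ring of four atoms. I commit to that too.

Now a view from the structures alone. The forecaster reasoned that a four-membered ring would force the hydrogen onto a bent line. It reasoned that the carbon-hydrogen bond should be largely broken before the two new bonds are well formed. The forecaster thought that the partial charges in the middle would find only slight stabilisation in the gas phase. It reasoned that the cumulene carbon should welcome the acyl fragment, and that the nitrogen should take the hydrogen readily. The forecaster concluded that the cost of the ring and of the breaking bond would dominate the barrier. For the geometry it expected a long carbon-carbon contact and a stretched carbon-hydrogen bond.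

How high is the climb? The calculation gives a barrier in electronic energy at B3LYP-D3/TZVP in the gas phase (above the separate reactants, each as the data set optimised it on its own) that comes to 67.1 kcal/mol. On the barrier: the blind forecast of 39.0 kcal/mol for the barrier in electronic energy at B3LYP-D3/TZVP in the gas phase (above the separate reactants, each as the data set optimised it on its own) lies 28.1 kcal/mol under the calculated value.

Where do the atoms stand at the saddle point? The calculation gives 2.25 Å for C2-C3 and 1.24 Å for N6-H3 and 1.53 Å for C3-H3 at the transition state. On the carbon-carbon contact: the forecast of 2.10 Å for C2-C3 is 0.15 Å shorter than the calculated value and counts as a hit. On the breaking bond: the forecast of 1.35 Å for C3-H3 is 0.18 Å shorter than the calculated value.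

How far has each bond changed? I need a definition here: the charges are IAO charges and the bond orders are of Wiberg's kind, in the IAO basis, at B3LYP-D3(BJ)/def2-SVP on the data set's geometries. For the new carbon-carbon bond, C2-C3 has made 26% of its change in bond order at the transition state. For the two bonds to hydrogen, N6-H3 has made 51% of its change in bond order, and C3-H3 has made 65% of its change in bond order. I set the carbon-carbon bond against each: at the transition state, C2-C3 is less advanced than N6-H3, and at the transition state, C3-H3 is further along than C2-C3. The fourth bond shows an N6-C2 bond order of 1.56 at the transition state. Over the ring as a whole, the three forming and breaking bonds have made 47% of their change in bond order on average, and the saddle point is central. The calculation also gives a synchronicity of 0.77 at the transition state.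

Is charge separated in the ring? The calculation puts a charge of 0.26 e on H3 at the transition state and a charge of -0.33 e on N6. The two carbons carry a charge of 0.12 e on C3 and a charge of 0.33 e on C2.

What remains is the energy balance of the two sides. The calculation gives a -26.5 kcal/mol reaction energy in electronic energy at B3LYP-D3/TZVP in the gas phase (between the molecules of the two sides, each as the data set optimised it on its own). For the way back it gives a 93.5 kcal/mol reverse barrier in electronic energy at B3LYP-D3/TZVP in the gas phase (above the product as the data set optimised it on its own).

The answer: a barrier of 67.1 kcal/mol in electronic energy at B3LYP-D3/TZVP in the gas phase (above the separate reactants, each as the data set optimised it on its own); a reaction energy of -26.5 kcal/mol in electronic energy at B3LYP-D3/TZVP in the gas phase (between the molecules of the two sides, each as the data set optimised it on its own).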